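`CC[O:3][C@:6]1(CO[Si](C)(C)C)[N:9]=[N:7]1`

Which groups sit on the reacting atoms? C6 is a ring carbon with four bonds: to N9, to N7, to the ethoxy oxygen O3, and to a methylene carbon. That methylene carbon leads on to a second oxygen, which carries a trimethylsilyl group. N9 and N7 bear no substituent, and a double bond joins them. C6, N9 and N7 make up a three-membered ring, and the molecule is neutral, with no formal charge on any atom.

What does the step do to these atoms? The reaction as drawn is `CC[O:3][C@:6]1(CO[Si](C)(C)C)[N:9]=[N:7]1>>CC[O:3][C:6]CO[Si](C)(C)C.[N:9]#[N:7]`. The step drawn here, read from left to right, is a loss of dinitrogen from a diazirine to a carbene.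

Which bonds change? C6-N9 and C6-N7 both break, and the three-membered ring opens.

What is new in the products? N9 and N7 leave as a free dinitrogen molecule, joined by a triple bond. C6 now bears two bonds, to O3 and to the methylene carbon, and it is the carbene carbon.

Geometries from B3LYP-D3(BJ)/def2-SVP; on them electronic energies in the gas phase, barriers from the reactant at its lowest located minimum. This step's barrier reads 24.7 kcal/mol at B3LYP-D3(BJ)/def2-SVP and 21.3 kcal/mol at B3LYP-D3(BJ)/def2-TZVP, a move by -3.4 kcal/mol. In its class, 57 steps computed alike, the same change comes to -4.3 kcal/mol in the median and to between -5.3 kcal/mol and -3.3 kcal/mol in eight of ten: this step lies inside that span. What carries over to a next step computed alike is the barrier at B3LYP-D3(BJ)/def2-SVP plus the class's median, with an allowance of 1.0 kcal/mol, as an estimate of the barrier at B3LYP-D3(BJ)/def2-TZVP: in the class itself that held for eight of ten or more of the steps. Two distances for this step: 3.4 kcal/mol between its barriers at B3LYP-D3(BJ)/def2-SVP and at B3LYP-D3(BJ)/def2-TZVP as they stand, 0.9 kcal/mol once the median is added (20.4 kcal/mol): the latter is within the allowance. None of the 57 steps counted is this step.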